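The bonds that have to be made and broken stand in the reaction as drawn, `N#C[C:1]#[N+:9][CH-:6][C:7](C(F)(F)F)=[CH2:5]>>N#C[C:1]1=[N:9][CH:6]=[C:7](C(F)(F)F)[CH2:5]1`: C1-C5 forms, and no bond breaks. The new bond joins the methylene end C5 to C1, the carbon that carries the cyano group, and the five atoms C1, N9, C6, C7 and C5 make up the ring of the product. C6-C7 rises to a double bond, C1-N9 drops from a triple to a double bond, and C7-C5 drops to a single bond. The trifluoromethyl group stays on C7 from one side of the arrow to the other. As drawn, from left to right, this step is a 1,5-electrocyclisation of a C-vinyl nitrile ylide.

The saddle point of this closure and the minima on both sides were optimised at B3LYP-D3(BJ)/def2-SVP in the gas phase, and each of the other levels is a single point on those structures. How high is the barrier to closing C1-C5 at the level of the geometry? What do the four other levels give for this saddle point, and how far does each of them lie from the first value? Unless something else is named, an energy here is an electronic energy at B3LYP-D3(BJ)/def2-SVP in the gas phase and a barrier is counted from the reactant at its lowest located minimum.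

The climb from the open ylide to the saddle point comes out as a barrier of 13.7 kcal/mol in electronic energy above the reactant at its lowest located minimum at B3LYP-D3(BJ)/def2-SVP in the gas phase. Take next the level that differs from the geometry's own in its basis set alone: it yields a barrier of 12.2 kcal/mol in electronic energy above the reactant at its lowest located minimum at B3LYP-D3(BJ)/6-31G(d)//B3LYP-D3(BJ)/def2-SVP in the gas phase. The remaining three levels each bring another functional and another basis set. The first of them returns a barrier of 14.6 kcal/mol in electronic energy above the reactant at its lowest located minimum at M06-2X/def2-TZVP//B3LYP-D3(BJ)/def2-SVP in the gas phase. The second gives a barrier of 12.1 kcal/mol in electronic energy above the reactant at its lowest located minimum at PBE0-D3(BJ)/def2-TZVP//B3LYP-D3(BJ)/def2-SVP in the gas phase. The third has a barrier of 13.4 kcal/mol in electronic energy above the reactant at its lowest located minimum at ωB97X-D/def2-TZVP//B3LYP-D3(BJ)/def2-SVP in the gas phase.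

Now the reaction energies, in the same order of levels. For the closed ring against the open ylide, the calculation finds a reaction energy of -40.9 kcal/mol in electronic energy between the reactant and the product, each at its lowest located minimum at B3LYP-D3(BJ)/def2-SVP in the gas phase. The level that differs in its basis set alone yields a reaction energy of -43.0 kcal/mol in electronic energy between the reactant and the product, each at its lowest located minimum at B3LYP-D3(BJ)/6-31G(d)//B3LYP-D3(BJ)/def2-SVP in the gas phase. The first of the other three returns a reaction energy of -46.3 kcal/mol in electronic energy between the reactant and the product, each at its lowest located minimum at M06-2X/def2-TZVP//B3LYP-D3(BJ)/def2-SVP in the gas phase. The second gives a reaction energy of -47.6 kcal/mol in electronic energy between the reactant and the product, each at its lowest located minimum at PBE0-D3(BJ)/def2-TZVP//B3LYP-D3(BJ)/def2-SVP in the gas phase. The third has a reaction energy of -48.2 kcal/mol in electronic energy between the reactant and the product, each at its lowest located minimum at ωB97X-D/def2-TZVP//B3LYP-D3(BJ)/def2-SVP in the gas phase.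

How far, then, does each single point stand from the barrier at the geometry's own level? For the change of basis set, from B3LYP-D3(BJ)/def2-SVP to B3LYP-D3(BJ)/6-31G(d)//B3LYP-D3(BJ)/def2-SVP the barrier, counted from the reactant at its lowest located minimum, falls by 1.5 kcal/mol; both barriers are in electronic energy in the gas phase. Turning to the next level, from B3LYP-D3(BJ)/def2-SVP to M06-2X/def2-TZVP//B3LYP-D3(BJ)/def2-SVP the barrier, counted from the reactant at its lowest located minimum, moves by 0.9 kcal/mol: the two values count as about the same; both barriers are in electronic energy in the gas phase. With the level after that, from B3LYP-D3(BJ)/def2-SVP to PBE0-D3(BJ)/def2-TZVP//B3LYP-D3(BJ)/def2-SVP the barrier, counted from the reactant at its lowest located minimum, falls by 1.6 kcal/mol; both barriers are in electronic energy in the gas phase. For the last of the four, from B3LYP-D3(BJ)/def2-SVP to ωB97X-D/def2-TZVP//B3LYP-D3(BJ)/def2-SVP the barrier, counted from the reactant at its lowest located minimum, moves by 0.3 kcal/mol: the two values count as about the same; both barriers are in electronic energy in the gas phase.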